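The reaction `C[C:2](=[CH2:9])[C:7](C)=[O:6].C1C[CH:1]=[CH:8]O1>>C[C:2]1=[C:7](C)[O:6][C@H:1]2CCO[C@H:8]2[CH2:9]1` asks for two new bonds, C9-C8 and O6-C1, and no bond breaks outright: C9-C2 drops to a single bond, as do C7-O6 and C8-C1, and C2-C7 rises to a double bond. The case is best taken from what each partner brings. The open-chain partner is a methyl ketone whose carbonyl carbon C7 is bonded to C2, and C2 carries a methyl group of its own and a terminal methylene, C9. Read from end to end, O6, C7, C2 and C9 make a chain of four atoms with a double bond at each end and a single bond in the middle. The cyclic partner is a five-membered ring holding one oxygen and one double bond, C8-C1. C8 is bonded to the ring oxygen, and C1 to a ring methylene.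

The drawing settles which end meets which. The methylene end C9 is joined to C8, the carbon that bears the ring oxygen, and the carbonyl oxygen O6 is joined to C1. The two oxygens of the product therefore stand on neighbouring carbons, one on each. The new ring runs O6, C1, C8, C9, C2, C7 and has six members. It shares C8-C1 with the five-membered ring, so the product is a fused bicycle. Its one remaining double bond is C2-C7, with a methyl group on each carbon, and O6 is now the oxygen of an enol ether. C1 and C8 each keep one hydrogen and are stereocentres as drawn. Both partners are neutral, and the product holds every atom of the two. At the saddle point the reacting atoms form a ring of six atoms, and its shape is exo. The structures leave one thing open: the height of the barrier.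

Energies are electronic, at B3LYP-D3(BJ)/def2-SVP; the barrier is counted from the complex of the two partners; each number in a solvent rests on single points at the gas-phase geometries and is set against the gas phase; 0.5 kcal/mol or less counts as about the same. The calculation finds for this step a barrier of 27.7 kcal/mol in the gas phase. In acetonitrile the barrier moves up 0.2 (conductor-like model) and down 0.2 (SMD), in toluene up 0.1 and down 0.4, in kcal/mol: all four lie within 0.5 and count as about the same as in the gas phase. The charges are IAO charges. The labelled atoms are C1 and C8 of the five-membered ring and O6, C7, C2 and C9 of the ketone, and at them C9-C8 and O6-C1 form, C2-C7 rises to a double bond, and C9-C2, C7-O6 and C8-C1 each drop to a single bond. The labelled atoms bear 0.26 e less charge, whatever its sign, at the transition state than at the reactant end of the path. In every 100 of the 7,221 steps computed alike whose labelled atoms bear over 0.10 e less charge, signs aside, at the transition state, acetonitrile in the conductor-like model lowers the barrier in 31, raises it in 32 and leaves it about the same in 37: this step belongs to the 37 with about the same barrier; in SMD acetonitrile leaves this step's barrier about the same.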